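`C[C:3]1=[NH+:2]C[N-:8][O:7]1`

Let us start with the bonds. C3-N8 forms, and as drawn that is the one new bond of this step. C3-N2 drops to a single bond, as the drawings have it double on the left and single on the right. Nothing is drawn as broken.

We write the starting material on the board as `C[C:3]1=[NH+:2]C[N-:8][O:7]1`. It is a ring of five atoms. C3 carries a methyl group and is bonded to O7 and to N2, and N2 bears the positive formal charge. N8 bears the negative one and is bonded to O7 and to the methylene carbon, which leads back to N2. The other end of the path is `C[C:3]12[N:8](C[NH:2]1)[O:7]2`, where both formal charges are gone and C3 is bonded to N2, O7 and N8 alike. At the saddle point the reacting atoms form a ring of three atoms, namely C3, O7 and N8.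

Now we need energies, and a convention for them: the level is B3LYP-D3(BJ)/def2-SVP in the gas phase and the energies are given in electronic energy, unless something else is named; a barrier is counted from the minimum at the reactant end of the path. The saddle point and the minima on both sides were optimised there, and the other two levels are single points on those geometries.

What is open, then? How high is the barrier for closing C3-N8 across the ring? How much does that number move when we change the level, and in which direction?

We take the shifts before the barriers themselves. For the step away from the geometry's own level, in electronic energy in the gas phase, the change from B3LYP-D3(BJ)/def2-SVP to M06-2X/def2-TZVP//B3LYP-D3(BJ)/def2-SVP moves the barrier, counted from the minimum at the reactant end of the path, by 0.5 kcal/mol, which counts as about the same. Going on to the third level, in electronic energy in the gas phase, the change from B3LYP-D3(BJ)/def2-SVP to ωB97M-V/def2-TZVP//B3LYP-D3(BJ)/def2-SVP lowers the barrier, counted from the minimum at the reactant end of the path, by 1.9 kcal/mol.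

With the shifts on the board we write the barriers beside them, in the same order of levels: on the geometries optimised at B3LYP-D3(BJ)/def2-SVP, the saddle point's and those of the minima on both sides, the barrier in electronic energy above the minimum at the reactant end of the path in the gas phase comes to 21.1 kcal/mol at B3LYP-D3(BJ)/def2-SVP, 20.6 kcal/mol at M06-2X/def2-TZVP and 19.2 kcal/mol at ωB97M-V/def2-TZVP.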